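Which bonds have to be made and broken in `C[C@@H:6](c1ccoc1)[OH:1].C1CC[C:8](=[O:3])C1>>C[C:6](c1ccoc1)=[O:1].C1CC[CH:8]([OH:3])C1`?

As drawn, from left to right, this step is an uncatalysed transfer of two hydrogens from an alcohol to a carbonyl group.

H6-C8 forms and H1-O3 forms, while H6-C6 breaks and O1-H1 breaks. C6-O1 rises to a double bond, and C8-O3 drops to a single bond. All six changes belong to the same step.

Which molecules carry these atoms? The alcohol is `C[C@H:6]([OH:1])c1ccoc1`. Its C6 bears four different groups: a methyl group, a furan ring, the hydroxyl oxygen O1 with its H1, and H6. C6 is therefore a stereocentre as drawn. The furan ring has five ring atoms, one of them oxygen, and it is joined to C6 through a ring carbon that has no bond to that oxygen. The carbonyl partner is `[O:3]=[C:8]1CCCC1`, cyclopentanone, with a ring of five carbons. Its C8 is the carbonyl carbon, O3 is the carbonyl oxygen, and C8 bears no hydrogen. Two ring methylene groups flank C8.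

Where does each hydrogen go? H6 passes from C6 to C8, a carbon to a carbon. H1 passes from O1 to O3, an oxygen to an oxygen. The methyl group, the furan ring and the ring methylene groups keep all their bonds.

What is new in the products? In the ketone `C[C:6](=[O:1])c1ccoc1`, C6 bears no hydrogen and is no longer a stereocentre. In cyclopentanol, `[OH:3][CH:8]1CCCC1`, C8 bears the former H6 and a hydroxyl group made of O3 and the former H1.

Counted from the separated molecules: electronic energies, gas phase, geometries from B3LYP-D3(BJ)/def2-SVP throughout.

This step's barrier reads 27.2 kcal/mol at M06-2X/def2-TZVP and 27.8 kcal/mol at ωB97M-V/def2-TZVP, a move by +0.6 kcal/mol.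

That move has a median of +1.3 kcal/mol in its class (92 steps computed alike) and runs from +0.9 kcal/mol to +1.6 kcal/mol in eight of ten: this step lies under the lower end of that span.

What to allow for on a next step of this class computed alike: 0.4 kcal/mol around the barrier at M06-2X/def2-TZVP with the class's median added, as in eight of ten or more of these steps.

On this step itself 27.2 kcal/mol with the median added gives 28.5 kcal/mol, 0.7 kcal/mol from the 27.8 kcal/mol at ωB97M-V/def2-TZVP: outside that allowance; taken as it is, the barrier at M06-2X/def2-TZVP misses that at ωB97M-V/def2-TZVP by 0.6 kcal/mol; this step is one of the 92 steps counted.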